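`COC(=O)C[N+:3](=[CH2:7])[B-:5](F)(F)[CH2:2]/[CH:4]=[CH:8]/C`

Let's begin with the ring in which the bonds change: at the saddle point, six reacting atoms, N3, B5, C2, C4, C8 and C7, lie in a chair. Here is the step as drawn: `COC(=O)C[N+:3](=[CH2:7])[B-:5](F)(F)[CH2:2]/[CH:4]=[CH:8]/C>>COC(=O)C[N:3]([CH2:7][C@@H:8](C)[CH:4]=[CH2:2])[B:5](F)F`. The step drawn here, read from left to right, is a transfer of the allyl group from boron to the imine carbon within the adduct of an allylborane with an imine, over a ring of six, giving an aminoborane.

Read the left side with me. N3 carries a formal plus charge and a double bond to the methylene carbon C7. B5 carries a formal minus charge, two fluorines and the methylene carbon C2. C2 is joined to C4, C4 is double-bonded to C8, and C8 bears a methyl group.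

What changes on the way to the right side? The new bond C8-C7 forms, and C2-B5 breaks. C4-C2 rises to a double bond, C8-C4 drops to a single bond, and N3-C7 drops to a single bond too. And the formal charges? On the right side, N3 and B5 carry none.

Two questions are open for you. How high is the barrier on this path? And how far does that number differ from one level of theory to the next?

The saddle point and the minima on both sides were optimised at B3LYP-D3(BJ)/def2-SVP, the geometry's own level. Every other level you meet below is a single point on those geometries. Energies are given in electronic energy at B3LYP-D3(BJ)/def2-SVP in the gas phase and a barrier is counted from the reactant at its lowest located minimum, unless something else is named.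

What does the geometry's own level give? The calculation arrives at a 4.4 kcal/mol barrier at B3LYP-D3(BJ)/def2-SVP in the gas phase, in electronic energy, above the reactant at its lowest located minimum. For the whole step from left to right, it has a -24.3 kcal/mol reaction energy at B3LYP-D3(BJ)/def2-SVP in the gas phase, in electronic energy, between the reactant and the product, each at its lowest located minimum.

Now change the basis set alone. What do you get? This single point yields a 5.7 kcal/mol barrier at B3LYP-D3(BJ)/def2-TZVP//B3LYP-D3(BJ)/def2-SVP in the gas phase, in electronic energy, above the reactant at its lowest located minimum. Alongside it stands a -24.5 kcal/mol reaction energy at B3LYP-D3(BJ)/def2-TZVP//B3LYP-D3(BJ)/def2-SVP in the gas phase, in electronic energy, between the reactant and the product, each at its lowest located minimum. Set against B3LYP-D3(BJ)/def2-SVP, B3LYP-D3(BJ)/def2-TZVP//B3LYP-D3(BJ)/def2-SVP raises the barrier, counted from the reactant at its lowest located minimum, by 1.3 kcal/mol; both barriers are in electronic energy in the gas phase.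

Next, keep the basis set of the geometry's level and change the functional. Where does the barrier stand now? You find a 5.5 kcal/mol barrier at ωB97X-D/def2-SVP//B3LYP-D3(BJ)/def2-SVP in the gas phase, in electronic energy, above the reactant at its lowest located minimum. For the step as a whole, the entry is a -27.5 kcal/mol reaction energy at ωB97X-D/def2-SVP//B3LYP-D3(BJ)/def2-SVP in the gas phase, in electronic energy, between the reactant and the product, each at its lowest located minimum. Set against B3LYP-D3(BJ)/def2-SVP, ωB97X-D/def2-SVP//B3LYP-D3(BJ)/def2-SVP raises the barrier, counted from the reactant at its lowest located minimum, by 1.1 kcal/mol; both barriers are in electronic energy in the gas phase.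

The remaining level differs from the geometry's own in functional and in basis set alike. How high is the barrier there? This single point delivers a 4.6 kcal/mol barrier at M06-2X/6-31G(d)//B3LYP-D3(BJ)/def2-SVP in the gas phase, in electronic energy, above the reactant at its lowest located minimum. Its partner for the whole step is a -27.1 kcal/mol reaction energy at M06-2X/6-31G(d)//B3LYP-D3(BJ)/def2-SVP in the gas phase, in electronic energy, between the reactant and the product, each at its lowest located minimum. Set against B3LYP-D3(BJ)/def2-SVP, M06-2X/6-31G(d)//B3LYP-D3(BJ)/def2-SVP moves the barrier, counted from the reactant at its lowest located minimum, by 0.2 kcal/mol: the two values count as about the same; both barriers are in electronic energy in the gas phase.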